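`[CoH:5]<-1(<-[C-]#[O+])(<-[C-]#[O+])(<-[CH:3](=[CH2:4]1)CO/N=C(/C(NCC1C[C@H](C(C)(C)C)ON=1)=O)CC)<-[P:2](C)(C)C`

Next to Co5 stand H5 and the alkene C3-C4, held side-on, and the chain on C3 carries an oxime ether, an amide and a dihydroisoxazole ring with a tert-butyl group. The step reads `[CoH:5]<-1(<-[C-]#[O+])(<-[C-]#[O+])(<-[CH:3](=[CH2:4]1)CO/N=C(/C(NCC1C[C@H](C(C)(C)C)ON=1)=O)CC)<-[P:2](C)(C)C>>[Co:5](<-[P:2](C)(C)C)([CH2:4][CH2:3]CO/N=C(/C(NCC1=NO[C@@H](C(C)(C)C)C1)=O)CC)(<-[C-]#[O+])<-[C-]#[O+]`. The ligands on Co5 at the start include trimethylphosphine and two carbon monoxide ligands. The change drawn is an insertion of an alkene into a cobalt-hydrogen bond that gives the linear alkyl. C3-H5 forms, and Co5-H5 and Co5-C3 pass into an agostic contact. Behind both geometries and energies stands the neural network potential OrbMol v2; OrbMol v2 approximates ωB97M-V/def2-TZVPD, and a small network taught at this level on similar steps corrected both geometries and energies. The complex was computed as a singlet throughout. One arrangement of the ligands was computed, and no other reactive group of the molecule was examined.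

The forecaster had the drawing, the kind of step, the method and a note on the starting form, but no number. It reasoned that the alkene was poorly placed to accept the hydrogen and had to turn and bend toward H5 first, giving up some back-donation from the metal. The forecaster judged that turn moderately costly, as the two carbonyls already competed for that back-donation and left the alkene loosely held. It expected the strongly donating phosphine opposite H5 to weaken the Co5-H5 bond and make the hydrogen more hydridic. It also reasoned that the metal supported the ring-like arrangement of cobalt, hydrogen and both alkene carbons well, while the oxygen-bearing side chain added some crowding at C3, the substituted carbon. The forecaster treated the distant amide and ring as spectators. It judged the barrier modest overall, with the cost of rotation included. It expected an early to central saddle point, with Co5-H5 stretched only a little, H5 still far from C3, and the product alkyl held by an agostic contact.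

The answer now turns to the calculated path. At the start the alkene lies across the line from Co5 to H5, and at the transition state it is still partly turned. On Co5, P2 starts opposite H5, and at the end it stands beside H5. What does the step cost? The zero is the first minimum, with gas-phase electronic energy. The computation finds an activation barrier of 8.1 kcal/mol. The barrier rests on a single initial conformer. The end minus the start comes to -0.4 kcal/mol, and the two count as level. Electronic energies hold no zero-point energy, and a hydrogen moves in this step. How far has the hydrogen travelled at the transition state? C3-H5 is 1.67 Å in the transition structure and 1.17 Å at the end, and Co5-H5 stands at 1.49 Å in the transition structure, against 1.46 Å at the start and 1.75 Å at the end. Co5-C3 moves from 2.07 Å through 2.10 Å at the transition state to 2.22 Å. The drawing leaves it out, but at the end H5 and C3 are still held by Co5, an agostic contact. The drawn end has C4 bonded to Co5, with the phosphine and both carbonyls still on the metal. At the start C3-C4 is 1.40 Å, at the saddle point 1.41 Å, at the end 1.50 Å, and at the transition state Co5-C4 is 2.05 Å, at the end 1.96 Å. At the start Co5-P2 is 2.24 Å, at the transition state 2.19 Å, at the end 2.19 Å. At the saddle point the angle C4-Co5-H5 comes to 88°.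

The verdicts on the forecast come last. The guess for the barrier, 11.0 kcal/mol, turned out 2.9 kcal/mol too high. On C3-H5 at the saddle point the forecaster said 1.72 Å, which is 0.05 Å too long, and for Co5-H5 at the transition state the guess was 1.55 Å, 0.06 Å too long. The calculation did not choose which carbon ends on cobalt; the drawing set it.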